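Frontier orbitals first, for the step `FC(F)[C:5]#[N+:7][S-:4].CCN(C)[C:1]#[N:2]>>CCN(C)[c:1]1[s:4][n:7][c:5](C(F)F)[n:2]1`. Partner A is `FC(F)[C:5]#[N+:7][S-:4]`, which bears S4, C5 and N7, and partner B is `CCN(C)[C:1]#[N:2]`, which bears C1 and N2. Partner A has the HOMO of partner A at -6.7 eV at B3LYP-D3(BJ)/def2-SVP and the LUMO of partner A at -1.5 eV at B3LYP-D3(BJ)/def2-SVP. Partner B has the HOMO of partner B at -6.6 eV at B3LYP-D3(BJ)/def2-SVP and the LUMO of partner B at 1.0 eV at B3LYP-D3(BJ)/def2-SVP. Which pairing of a filled orbital with an empty one lies closer? The gap from the HOMO of partner A to the LUMO of partner B at B3LYP-D3(BJ)/def2-SVP, 7.6 eV, is larger than the gap from the HOMO of partner B to the LUMO of partner A at B3LYP-D3(BJ)/def2-SVP, 5.1 eV.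

The step drawn here, read from left to right, is a 1,3-dipolar cycloaddition of a nitrile sulfide to a nitrile.

Now the drawing itself. In partner A, C5 carries the difluoromethyl group and a triple bond to N7, and N7 carries S4, with a formal plus on the nitrogen and a formal minus on the sulfur. In partner B, C1 carries the amino nitrogen with its ethyl and methyl groups, and a triple bond to N2. The bonds that form are C5-N2 and S4-C1. The product has a five-membered ring. Open questions for the saddle point: how long are the two new contacts, how far has each come, and what has happened to the two bonds drawn triple?

Lengths come straight from the optimised structure, which shows lengths of 1.90 Å for C5-N2 and 3.10 Å for S4-C1 at the transition state. For comparison, the product has C5-N2 measuring 1.36 Å at the product end of the path and S4-C1 measuring 1.77 Å. Before going on to bond orders, a note on definitions: charges are IAO charges and bond orders are Wiberg bond orders in the IAO basis, at B3LYP-D3(BJ)/def2-SVP. At the saddle point the new bonds have a C5-N2 bond order of 0.39 at the transition state and an S4-C1 bond order of 0.13. Progress along the path, bond by bond: C5-N2 has made 31% of its change in bond order, and S4-C1 has made 11% of its change in bond order. Along the path S4-C1 lags behind C5-N2. The two bonds drawn triple stand at a C5-N7 bond order of 2.17 at the transition state and an N2-C1 bond order of 2.46.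

Where between reactants and product does this point lie? This is an early transition state. Is there an intermediate stop on the way? The path has a single stage.

Does charge shift on the atoms of the new C5-N2 contact? The path has N2 with a charge of -0.36 e at the reactant end of the path, then N2 with a charge of -0.28 e at the transition state. The carbon end has C5 with a charge of 0.09 e at the reactant end of the path, then C5 with a charge of 0.14 e at the transition state.

On to energies, with the convention noted once: barriers are counted from the separated molecules; unless something else is named they are given in free energy (harmonic, 1 atm), in the gas phase, at ωB97M-V/def2-TZVP//B3LYP-D3(BJ)/def2-SVP. What does it cost to bend each partner into its saddle-point shape? The electronic distortion energy of partner B at B3LYP-D3(BJ)/def2-SVP in the gas phase, 2.2 kcal/mol, is smaller than that of partner A, 15.4 kcal/mol. Set beside that cost is an electronic interaction energy of -18.5 kcal/mol between the two distorted partners at the transition state at B3LYP-D3(BJ)/def2-SVP in the gas phase.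

How high is the climb? The calculation gives a barrier in free energy (harmonic, 1 atm) above the separated molecules at ωB97M-V/def2-TZVP//B3LYP-D3(BJ)/def2-SVP in the gas phase that comes to 16.7 kcal/mol. And where does the step end? The path closes with a reaction energy in free energy (harmonic, 1 atm) between the separate, relaxed molecules of the two sides at ωB97M-V/def2-TZVP//B3LYP-D3(BJ)/def2-SVP in the gas phase that comes to -56.3 kcal/mol.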